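The acetoxymethyl member: `CC(=O)OC[C:2]1=[C:10](Cl)[C:1](=[O:6])[C:8](=[O:3])[O:4]1>>CC(=O)OC[C:2]([C:10](Cl)=[C:1]=[O:6])=[O:4].[C-:8]#[O+:3]`

The isopropyl member: `CC(C)[C:2]1=[C:10](Cl)[C:1](=[O:6])[C:8](=[O:3])[O:4]1>>CC(C)[C:2]([C:10](Cl)=[C:1]=[O:6])=[O:4].[C-:8]#[O+:3]`

Taken from left to right as drawn, the one reaction is a loss of carbon monoxide from a furan-2,3-dione to an alpha-oxoketene and so is the other.

The one change between the two structures is the group on C2: the acetoxymethyl member carries an acetoxymethyl group there, the isopropyl member an isopropyl group. On the left-hand side of each reaction stands a single molecule, a five-membered ring of four carbons and one oxygen, with two neighbouring carbonyl groups on the ring. On the right-hand side stand two molecules, an alpha-oxoketene and carbon monoxide. The bond changes are the same for both members. Two bonds break, O4-C8 and C8-C1, and these free C8 and O3 as carbon monoxide. No new connection between atoms appears on the right-hand side; the new bonds there are multiple bonds between atoms already joined. C8-O3 rises to a triple bond. O4-C2 rises to a double bond, so the ring oxygen O4 becomes the oxygen of a ketone at C2. C10-C2 drops to a single bond. C1-C10 rises to a double bond, and C10, C1 and O6 now form the ketene unit. On the left-hand side the changed group is bonded to C2, an atom whose bonds change, with O4 and C10 as its neighbours in the ring. On the right-hand side it is bonded to the same C2, now the ketone carbon beside C10.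

A reaction energy is, for both members, the difference between the separate, relaxed molecules of the two sides, left-hand side subtracted from right-hand side; the same structures, those optimised at B3LYP-D3(BJ)/def2-SVP, are used at both levels; gas phase and electronic energy are common to the four reaction energies; a difference of 1.0 kcal/mol or less is too close to call; above that, the lower reaction energy is the more negative or less positive one.

At B3LYP-D3(BJ)/def2-SVP, 22.1 kcal/mol is computed as the reaction energy of the acetoxymethyl member, 25.3 kcal/mol as that of the isopropyl member; the two differ by 3.2 kcal/mol, with the acetoxymethyl member the lower.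

The acetoxymethyl member has a reaction energy of 15.2 kcal/mol at B3LYP-D3(BJ)/def2-TZVP, the isopropyl member one of 19.7 kcal/mol; the difference comes to 4.5 kcal/mol, and the lower value belongs to the acetoxymethyl member.

Run the isopropyl member's reaction forwards and the acetoxymethyl member's backwards, on paper: the energy of that exchange is the isopropyl member's reaction energy less the acetoxymethyl member's.

The shifts from B3LYP-D3(BJ)/def2-SVP to B3LYP-D3(BJ)/def2-TZVP are -6.9 kcal/mol (the acetoxymethyl member) and -5.6 kcal/mol (the isopropyl member); the difference between the two changes by 1.3 kcal/mol, from +3.2 kcal/mol to +4.5 kcal/mol.

For this class the count runs over 345 pairs, which draw on 238 reactions: the median sizes are 6.5 kcal/mol for the shift of a reaction energy and 0.3 kcal/mol for the change of a difference; in eight pairs out of ten the change stays at 0.7 kcal/mol or less; ranking is possible at B3LYP-D3(BJ)/def2-SVP for 200 pairs: at B3LYP-D3(BJ)/def2-TZVP the ranking comes out the same in 190, opposite in none, too close to call in 10; this pair was itself counted.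

On a further pair from this class, take the difference at B3LYP-D3(BJ)/def2-TZVP to be its value at B3LYP-D3(BJ)/def2-SVP: within 0.7 kcal/mol of that value eight times out of ten; of the 200 ranked pairs the ranking survives in 190; single reaction energies are shifted at least twice as much, 6.5 kcal/mol against 0.3 kcal/mol in the median; what is measured is the change of level, not the error of either level.

Held against that rule, this pair's difference changes by 1.3 kcal/mol, outside the rule's 0.7 kcal/mol; and the acetoxymethyl member keeps the lower reaction energy from B3LYP-D3(BJ)/def2-SVP to B3LYP-D3(BJ)/def2-TZVP.

How often such an estimate holds was counted on some computed cases of the class; for further cases it may hold less often.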